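How far apart do this step's two computed barriers lie, and what do I allow for on a next step like it?

Start with the groups on the reacting atoms in `N[C:6](N[O:2][C:4](=O)O)=[O:7]>>N[C@@:6]1([O:7][C:4](=O)O)N[O:2]1`: C6 carries an amino group, a double bond to O7 and a nitrogen that leads on to O2, and C4 carries a carbonyl oxygen, a hydroxyl group and O2. What changes in this step is this: two carbon-oxygen bonds form, a carbon-oxygen bond breaks and a carbon-oxygen double bond becomes a single bond; the class of this step holds steps that start from one molecule, taken from two public data sets and computed anew, that share one pattern of such changes with it. Membership goes by the changing bonds and by which of them share an atom, not by what else the molecule bears; the largest member has 10 non-hydrogen atoms.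

The reactant is one open chain: a urea unit whose nitrogen bears O2, and O2 joins it to the carbonic acid end at C4. O2 changes partner: C4-O2 breaks and C6-O2 forms. O7 takes up C4: C4-O7 forms, and C6-O7 drops to a single bond. At the saddle point C6, O2, C4 and O7 form a ring of four atoms. The product carries a new ring of three atoms, made of C6, O2 and the nitrogen between them. C6 now bears four single bonds, to the amino group, that ring nitrogen, O2 and O7, and is a stereocentre. C4 now bears O7 where it bore O2, and O7 is the bridge from the new ring carbon to the carbonic acid end.

Barriers from the minimum at the reactant end of the path, in electronic energy, in the gas phase, on geometries optimised at B3LYP-D3(BJ)/def2-SVP. This step's barrier is 58.7 kcal/mol at B3LYP/def2-SVP and 58.5 kcal/mol at B3LYP-D3(BJ)/def2-SVP: it moves by -0.2 kcal/mol. Over 72 steps of the class, computed alike, that change has a median of -0.2 kcal/mol; its middle eight tenths run from -0.8 kcal/mol to +0.4 kcal/mol: this step lies inside that span. A small median move, -0.2 kcal/mol: the allowance is what to mind; take the barrier at B3LYP/def2-SVP of a next step computed alike and add the median of its class; the barrier at B3LYP-D3(BJ)/def2-SVP should lie within 0.6 kcal/mol of that: of the steps counted, eight of ten or more bear that out. Taken as it is, this step's barrier at B3LYP/def2-SVP misses the one at B3LYP-D3(BJ)/def2-SVP by 0.2 kcal/mol; adding the median gives 58.5 kcal/mol and leaves 0.0 kcal/mol: within the allowance. This step is itself among the 72 steps counted.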